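`[CH3:9][CH3:4].C=N[N:7]=[CH2:3]`

Look with me at the ring of six atoms in which everything happens here: C3, H9, C9, C4, H4 and N7. You get it by laying `CC` alongside one end of `C=NN=C`. With labels the two read `[CH3:9][CH3:4]` and `C=N[N:7]=[CH2:3]`. One molecule brings two neighbouring carbons, C9 and C4, each holding a hydrogen that will leave. The other brings the double bond between C3 and N7, which takes those hydrogens up.

What has to happen? Read it off the drawn structures. C9-H9 breaks and C4-H4 breaks. H9-C3 forms and H4-N7 forms. C4-C9 rises to a double bond, and C3-N7 drops to a single bond. What leaves the ring is `C=C` and `C=NNC`. Two hydrogens cross over, one to carbon and one to nitrogen.

That leaves you with three questions. Where on the path does the transition state lie? Do the two breaking bonds to hydrogen go one after the other or not? And how high is the barrier?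

Two conventions, and then we walk. For the bookkeeping of the bonds, the charges are IAO charges and the bond orders are of Wiberg's kind, in the IAO basis. For the energies, what follows is electronic energy at B3LYP-D3(BJ)/def2-SVP in the gas phase wherever nothing else is named, with each barrier counted from the complex of the two partners.

Start at the reactant end and look at the four bonds to the two hydrogens, the old pair and the new pair. In the calculation, at 3% of the stretch of the path in which the bonds change the electronic energy at B3LYP-D3(BJ)/def2-SVP in the gas phase is 14.4 kcal/mol above the complex of the two partners, with H9-C3 at 1.91 Å (bond order 0.05), H4-N7 at 1.88 Å (0.06), C9-H9 at 1.09 Å (0.92), C4-H4 at 1.09 Å (0.90).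

Where does the top come? On this path the transition state comes at 60% of the stretch of the path in which the bonds change. Is that nearer one end in terms of the bonds themselves? Here judged by how far the bond changes have come, the transition state is central.

Now step past the top and look at the same four bonds again. Keep your eye on which partner each hydrogen sits beside. There, at 74% of the stretch of the path in which the bonds change the electronic energy at B3LYP-D3(BJ)/def2-SVP in the gas phase is 36.8 kcal/mol above the complex of the two partners, with H9-C3 at 1.15 Å (bond order 0.78), H4-N7 at 1.09 Å (0.74), C9-H9 at 1.62 Å (0.17), C4-H4 at 1.60 Å (0.17).

What about the sequence of the two bonds that ethane gives up? As for these, along the path C9-H9 and C4-H4 change together. And over the whole course, along the path the bonds change in one stage.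

That leaves the height of the climb. The path itself shows a barrier in electronic energy above the complex of the two partners at B3LYP-D3(BJ)/def2-SVP in the gas phase that comes to 47.1 kcal/mol. A second energy on the same geometries gives a barrier in electronic energy above the complex of the two partners at ωB97M-V/def2-TZVP//B3LYP-D3(BJ)/def2-SVP in the gas phase that comes to 55.5 kcal/mol.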